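Draw the step out and look at what hangs on each reacting atom: `C[C:3](=O)[O:1]/[C:9](C)=[C:7](/F)[C:4](C(F)(F)F)=[O:6]>>C[C:3](=O)[O:6]/[C:4](C(F)(F)F)=[C:7](/F)[C:9](C)=[O:1]`. On the left, an acetyl group sits on O1, and O1 sits on C9, which also carries a methyl group. C9 is double-bonded to C7, and C7 carries a fluorine. Next to C7 stands C4, a ketone carbon with a trifluoromethyl group and the carbonyl oxygen O6. On the right, the acetyl group sits on O6. As drawn, from left to right, this step is a 1,5-shift of an acyl group between the two oxygens of an enol ester of a 1,3-dicarbonyl compound.

Now the bookkeeping. O6-C3 forms and O1-C3 breaks. C9-O1 rises to a double bond, C4-C7 rises to a double bond, O6-C4 drops to a single bond and C7-C9 drops to a single bond. The methyl group now stands on a ketone carbon, C9, and the trifluoromethyl group stays on C4, which now holds the ester oxygen.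

The saddle point and the minima on both sides were optimised at B3LYP-D3(BJ)/def2-SVP, and each other level is a single point on those geometries. Anyone planning around this step has three questions. What does each other level do to the barrier? How high is the barrier at each level? What energy separates the two sides?

For the numbers, what follows is electronic energy at B3LYP-D3(BJ)/def2-SVP in the gas phase wherever nothing else is named, with each barrier counted from the reactant at its lowest located minimum. The three other levels share one functional and differ in basis set, so I take them one basis set at a time. Set against B3LYP-D3(BJ)/def2-SVP, M06-2X/6-31G(d)//B3LYP-D3(BJ)/def2-SVP raises the barrier, counted from the reactant at its lowest located minimum, by 5.5 kcal/mol, both in electronic energy in the gas phase. With the next basis set, set against B3LYP-D3(BJ)/def2-SVP, M06-2X/6-311+G(d,p)//B3LYP-D3(BJ)/def2-SVP raises the barrier, counted from the reactant at its lowest located minimum, by 4.6 kcal/mol, both in electronic energy in the gas phase. For the remaining basis set, set against B3LYP-D3(BJ)/def2-SVP, M06-2X/def2-TZVP//B3LYP-D3(BJ)/def2-SVP raises the barrier, counted from the reactant at its lowest located minimum, by 5.0 kcal/mol, both in electronic energy in the gas phase.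

Now the barriers themselves, in the same order. Carrying the acetyl group from O1 to O6 costs a barrier of 15.7 kcal/mol in electronic energy above the reactant at its lowest located minimum at B3LYP-D3(BJ)/def2-SVP in the gas phase. The first basis set of the three gives a barrier of 21.2 kcal/mol in electronic energy above the reactant at its lowest located minimum at M06-2X/6-31G(d)//B3LYP-D3(BJ)/def2-SVP in the gas phase. Next comes a barrier of 20.3 kcal/mol in electronic energy above the reactant at its lowest located minimum at M06-2X/6-311+G(d,p)//B3LYP-D3(BJ)/def2-SVP in the gas phase. The remaining basis set brings a barrier of 20.7 kcal/mol in electronic energy above the reactant at its lowest located minimum at M06-2X/def2-TZVP//B3LYP-D3(BJ)/def2-SVP in the gas phase.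

That leaves the two ends of the step, `CC(=O)O/C(C)=C(/F)C(=O)C(F)(F)F` and `CC(=O)O/C(=C(/F)C(C)=O)C(F)(F)F`. The level of the geometries gives a reaction energy of 0.2 kcal/mol in electronic energy between the separate, relaxed molecules of the two sides at B3LYP-D3(BJ)/def2-SVP in the gas phase. The first basis set of the three gives a reaction energy of -0.3 kcal/mol in electronic energy between the separate, relaxed molecules of the two sides at M06-2X/6-31G(d)//B3LYP-D3(BJ)/def2-SVP in the gas phase. Next comes a reaction energy of 0.0 kcal/mol in electronic energy between the separate, relaxed molecules of the two sides at M06-2X/6-311+G(d,p)//B3LYP-D3(BJ)/def2-SVP in the gas phase. The remaining basis set brings a reaction energy of 0.0 kcal/mol in electronic energy between the separate, relaxed molecules of the two sides at M06-2X/def2-TZVP//B3LYP-D3(BJ)/def2-SVP in the gas phase.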